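`[CH:2]#[N+:8][CH2-:1].C/[CH:4]=[CH:6]\C1CCCC1`

A: How much does the barrier of this step depend on the level of theory?

B: The bonds to be made are C2-C4 and C1-C6, in the step `[CH:2]#[N+:8][CH2-:1].C/[CH:4]=[CH:6]\C1CCCC1>>C[C@@H:4]1[CH:2]=[N:8][CH2:1][C@@H:6]1C1CCCC1`. As drawn, no bond breaks outright. C4-C6 drops to a single bond. The step drawn here, read from left to right, is a 1,3-dipolar cycloaddition of a nitrile ylide to an alkene.

Let us read the structures slowly, before any energy. The open chain has a nitrogen with a formal plus charge at its centre. On one side of that nitrogen stands C2, tied to it by a triple bond, and on the other stands C1, a methylene end with a formal minus charge. The alkene carries a methyl group on C4 and a cyclopentyl group on C6. C2 joins C4 and C1 joins C6, so a ring closes through the five atoms C1, N8, C2, C4 and C6. In the product both formal charges are gone, and the nitrogen has a double bond to one of its two ring neighbours.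

Now to your question. The saddle point and the minima on both sides were optimised at B3LYP-D3(BJ)/def2-SVP. Every other level here is a single point on those same structures. That leaves two things to ask. How far does the barrier differ from level to level? And how high does it stand at each one? What follows is electronic energy at B3LYP-D3(BJ)/def2-SVP in the gas phase, with each barrier counted from the separated molecules, wherever nothing else is named.

Three other levels stand beside the geometry's own, and we take them one at a time. First, the level with both another functional and another basis set: in electronic energy in the gas phase, the change from B3LYP-D3(BJ)/def2-SVP to M06-2X/def2-TZVP//B3LYP-D3(BJ)/def2-SVP raises the barrier, counted from the separated molecules, by 3.0 kcal/mol. Next, a level with another functional on the same basis set: in electronic energy in the gas phase, the change from B3LYP-D3(BJ)/def2-SVP to ωB97X-D/def2-SVP//B3LYP-D3(BJ)/def2-SVP raises the barrier, counted from the separated molecules, by 2.2 kcal/mol. Last, that same functional on the basis set of the first single point: in electronic energy in the gas phase, the change from B3LYP-D3(BJ)/def2-SVP to ωB97X-D/def2-TZVP//B3LYP-D3(BJ)/def2-SVP raises the barrier, counted from the separated molecules, by 4.0 kcal/mol.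

Now the heights themselves, with the geometry's own level at the head and the others in the same order. Level after level on the same structures (the saddle point and the minima on both sides, from B3LYP-D3(BJ)/def2-SVP), the barrier in electronic energy above the separated molecules in the gas phase reads 7.3 kcal/mol at B3LYP-D3(BJ)/def2-SVP, 10.3 kcal/mol at M06-2X/def2-TZVP, 9.5 kcal/mol at ωB97X-D/def2-SVP and 11.3 kcal/mol at ωB97X-D/def2-TZVP.

One question remains: what energy separates the two sides of the drawn equation? The calculation starts with a -68.9 kcal/mol reaction energy between the separate, relaxed molecules of the two sides, in electronic energy at B3LYP-D3(BJ)/def2-SVP in the gas phase. Beside it stands a -72.1 kcal/mol reaction energy between the separate, relaxed molecules of the two sides, in electronic energy at M06-2X/def2-TZVP//B3LYP-D3(BJ)/def2-SVP in the gas phase. Next comes a -78.6 kcal/mol reaction energy between the separate, relaxed molecules of the two sides, in electronic energy at ωB97X-D/def2-SVP//B3LYP-D3(BJ)/def2-SVP in the gas phase. The last entry is a -74.2 kcal/mol reaction energy between the separate, relaxed molecules of the two sides, in electronic energy at ωB97X-D/def2-TZVP//B3LYP-D3(BJ)/def2-SVP in the gas phase.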